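`C/[N+:9]([CH2-:2])=[CH:1]\c1ccc(F)cc1.Br[C:4]#[CH:8]>>C[N:9]1[CH2:2][CH:8]=[C:4](Br)[C@H:1]1c1ccc(F)cc1`

`C/[N+:9]([CH2-:2])=[CH:1]\c1ccc(F)cc1.Cl[C:4]#[CH:8]>>C[N:9]1[CH2:2][CH:8]=[C:4](Cl)[C@H:1]1c1ccc(F)cc1`

The two reactions shown share their class: either one, taken from left to right as drawn, is a 1,3-dipolar cycloaddition of an azomethine ylide to an alkyne.

The bromo member and the chloro member differ in a single group, the halogen on C4: bromine in the bromo member, chlorine in the chloro member. On the left-hand side of each reaction stand two molecules. One is the azomethine ylide, in which N9 carries a methyl group, a single bond to the methylene carbon C2 and a double bond to C1, and C1 carries a para-fluorophenyl group; N9 bears a positive formal charge and C2 a negative one. The other is the alkyne, with the triple bond C4-C8, the halogen on C4 and a hydrogen on C8. On the right-hand side of each stands one molecule with no formal charges, holding a ring of five atoms: N9, C2, C8, C4 and C1. Two bonds form, C1-C4 and C2-C8, and they close that ring. On the right-hand side C1-N9 is a single bond and C4-C8 a double bond. No pair of atoms bonded on the left-hand side is unbonded on the right-hand side. The halogen sits on C4 on both sides: on an atom whose bonds change, at one end of C1-C4 and of C4-C8.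

What is compared throughout is the electronic reaction energy in the gas phase; the structures of reactants and products were optimised once, at B3LYP-D3(BJ)/def2-SVP, and both levels use them; two reaction energies within 1.0 kcal/mol of each other are too close to call; otherwise the more negative one is named as the lower; for both members the reaction energy is taken between the separate, relaxed molecules of the two sides, right-hand side less left-hand side.

Taken at B3LYP/def2-SVP, the reaction energy is -83.9 kcal/mol in the bromo member's case and -85.0 kcal/mol in the chloro member's, so that the chloro member lies 1.1 kcal/mol lower.

The reaction energies at B3LYP-D3(BJ)/def2-SVP are -92.0 kcal/mol (the bromo member) and -92.5 kcal/mol (the chloro member): a difference of 0.5 kcal/mol, too close to call.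

The difference, the chloro member's reaction energy less the bromo member's, is itself a reaction energy: that of a formal exchange, the chloro member's reaction run forwards and the bromo member's run backwards.

Between B3LYP/def2-SVP and B3LYP-D3(BJ)/def2-SVP the shifts in reaction energy are -8.1 kcal/mol for the bromo member, -7.5 kcal/mol for the chloro member; the difference between the two changes by 0.6 kcal/mol, from -1.1 kcal/mol to -0.5 kcal/mol.

Within the class (545 counted pairs from 374 reactions), the median shift of a reaction energy is 7.2 kcal/mol in size, the median change of a difference 0.6 kcal/mol; eight in ten differences change by 1.1 kcal/mol or less; for the 483 pairs that can be ranked at B3LYP/def2-SVP, the ranking at B3LYP-D3(BJ)/def2-SVP is the same in 462, reversed in none and too close to call in 21; this pair was itself counted.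

If the pair is a new one of this class, carry the difference at B3LYP/def2-SVP over unchanged; eight times out of ten the difference at B3LYP-D3(BJ)/def2-SVP lies within 1.1 kcal/mol of that; the ranking is kept in 462 of 483 ranked pairs; single reaction energies are shifted at least twice as much, 7.2 kcal/mol against 0.6 kcal/mol in the median; what is measured is the change of level, not the error of either level.

Held against that rule, this pair's difference changes by 0.6 kcal/mol, within the rule's 1.1 kcal/mol; the chloro member lies lower at B3LYP/def2-SVP, while at B3LYP-D3(BJ)/def2-SVP no lower member can be named.

How often such an estimate holds was counted on some computed cases of the class; for further cases it may hold less often.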